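`O=[C:7]([N:3]=[N+:6]=[N-:8])[c:1]1ccc(OC(F)(F)F)cc1>>[N:8]#[N:6].O=[C:7]=[N:3][c:1]1ccc(OC(F)(F)F)cc1`

`O=C(c1cc[c:1]([C:7](=O)[N:3]=[N+:6]=[N-:8])cc1)C(F)(F)F>>[N:8]#[N:6].O=C(c1cc[c:1]([N:3]=[C:7]=O)cc1)C(F)(F)F`

Each of the two reactions drawn here, read from left to right, is a Curtius rearrangement.

Same in both: the reacting part is an acyl azide on a benzene ring, and its atoms carry the same labels in the trifluoromethoxy member and the trifluoroacetyl member. C1 is the ring carbon that holds the carbonyl carbon C7. C7 carries its oxygen and N3, and the azide chain runs from N3 through N6 to N8. Two bonds break, C1-C7 and N3-N6, and one forms, C1-N3. C7-N3 rises to a double bond, and N6-N8 rises to a triple bond. C7 keeps its oxygen throughout. N6 and N8 leave as dinitrogen, and the other product in each reaction is an aryl isocyanate, with N3 now on C1 and the chain running from N3 through C7 to the oxygen.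

The one change sits on the ring carbon para to C1, further off: the group is attached to neither a reacting atom nor a neighbour of one. In the trifluoromethoxy member, a ring-bound oxygen carries a carbon with three fluorines. In the trifluoroacetyl member, a ring-bound ketone carbon, doubly bonded to its own oxygen, carries a carbon with three fluorines. Each group stays in place, para to C1, in the isocyanate.

At 1.0 kcal/mol or less a gap counts as too close to call; a barrier means, for both members, the height above the reactant at its lowest located minimum; one set of geometries, from B3LYP-D3(BJ)/def2-SVP, serves both kinds of energy, and the harmonic frequencies come from there too; the level B3LYP-D3(BJ)/def2-SVP and the gas phase hold for every barrier here; the free energies are for 298.15 K, each molecule taken as an ideal gas at 1 atm.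

The trifluoromethoxy member comes to a barrier of 41.2 kcal/mol in electronic energy, the trifluoroacetyl member to one of 40.9 kcal/mol, a gap of 0.3 kcal/mol: too close to call.

For the trifluoromethoxy member the barrier in free energy is 36.3 kcal/mol, for the trifluoroacetyl member it is 34.9 kcal/mol: the trifluoroacetyl member has the lower one, by 1.4 kcal/mol.

From electronic energy to free energy the trifluoromethoxy member's barrier moves by -4.9 kcal/mol and the trifluoroacetyl member's by -6.0 kcal/mol; with its sign, as the trifluoroacetyl member's barrier less the trifluoromethoxy member's, the gap reads -0.3 kcal/mol and then -1.4 kcal/mol: a move of 1.1 kcal/mol.

For the 297 pairs counted in this class, which 203 reactions make up, the same change of the kind of energy moves a barrier by 3.7 kcal/mol in the median and a pair's gap by 0.4 kcal/mol, sizes without sign; eight of ten gaps move by 0.6 kcal/mol or less; of the 146 pairs whose gap is called in electronic energy, the order is kept in free energy by 126, turned round by none and too close to call for 20; this pair is one of those counted.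

With a further pair of the class in view, the gap in electronic energy stands for the gap in free energy, give or take 0.6 kcal/mol in eight cases of ten; a single barrier is another matter: its median move, 3.7 kcal/mol, is at least twice the gap's, 0.4 kcal/mol; these numbers are on the change of the kind of energy alone, not on how true the harmonic treatment is.

With 1.1 kcal/mol, the move of this pair's gap lies beyond the 0.6 kcal/mol that eight of ten keep; and an order that cannot be called in electronic energy is called in free energy: the lower barrier is the trifluoroacetyl member's.

How often such an estimate holds was counted on some computed cases of the class; for further cases it may hold less often.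

With the geometries unchanged, a better level, ωB97M-V/def2-TZVP, gives electronic barriers of 32.1 kcal/mol for the trifluoromethoxy member and 31.7 kcal/mol for the trifluoroacetyl member.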